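`N#Cc1cccc(C[CH2:3][C:9](=O)[CH:8]=[N+:7]=[N-:1])c1`

Which bonds are new and which are gone between the two sides of this step, and what stands at the reacting atoms? On the left, C9 is a carbonyl carbon with the methylene carbon C3 on one side and C8 on the other; C8 carries one hydrogen and a diazo group, with N7 bound to C8 and N1 at its end. The step as drawn is `N#Cc1cccc(C[CH2:3][C:9](=O)[CH:8]=[N+:7]=[N-:1])c1>>N#Cc1cccc(C[CH2:3][CH:8]=[C:9]=O)c1.[N:7]#[N:1]`. As drawn, from left to right, this step is a Wolff rearrangement. The molecule on the left is a diazo ketone. From C3 its chain runs through a second methylene carbon to a benzene ring, and that ring bears a cyano group in the meta position to the chain. N7 has a formal positive charge and N1 a formal negative charge. The right side holds two molecules. One is a ketene, in which C9 is doubly bonded to both C8 and the oxygen. The other is molecular nitrogen, the neutral pair N7 and N1. C3-C8 is the one new bond. C3-C9 and C8-N7 are gone: C3 passes from C9 to C8, and N7 leaves C8 with N1 still attached. C9-C8 rises to a double bond, and N7-N1, drawn double on the left, is drawn triple on the right. C9 ends with two neighbours, C8 and the oxygen, and C8 with three: C3, C9 and its hydrogen. The comparison is of electronic energies in the gas phase; by reaction energy is meant the difference between the separate, relaxed molecules of the two sides; both levels are run on one set of geometries, from B3LYP-D3(BJ)/def2-SVP. From B3LYP/def2-SVP to B3LYP-D3(BJ)/def2-SVP this step's reaction energy goes from -22.5 kcal/mol to -20.5 kcal/mol: the reaction energy shifts by +2.0 kcal/mol. In this class, with 110 steps counted, shifts run from +2.1 kcal/mol to +3.8 kcal/mol in eight cases of ten, with a median of +3.0 kcal/mol; this step, one of those counted, lies under that span. For a further step of this class, the reaction energy at B3LYP-D3(BJ)/def2-SVP is estimated as the one at B3LYP/def2-SVP plus 3.0 kcal/mol, allowing 0.9 kcal/mol (how far the span above reaches from its median); the margin is on the shift between the two levels alone, not on how accurate either level is. Worked on this step, -22.5 kcal/mol plus 3.0 kcal/mol makes -19.5 kcal/mol; at B3LYP-D3(BJ)/def2-SVP the calculation gives -20.5 kcal/mol, 1.0 kcal/mol away, outside the margin. B3LYP-D3(BJ)/def2-SVP puts this step's reaction energy too high: on the same geometries ωB97M-V/def2-TZVP gives -31.6 kcal/mol.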